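Let us begin with what the forecaster could see: the structures, the bonds that change and what was asked, and none of the calculation's numbers. Here on the board is the step: `c1c(C(NC2CC2)=O)ccnc1Nc1[nH]c2cc(N[c:4]3[cH:6][cH:7]c(C(F)(F)F)nc3)ncc2n1.[CH3:8]>>C1(N=C[C:4]([C@H:6]([CH3:8])[CH:7]=1)Nc1ncc2c([nH]c(n2)Nc2cc(C(NC3CC3)=O)ccn2)c1)C(F)(F)F`

We read the labels off together. C8 is the carbon of the methyl radical. C6 is a ring carbon bearing hydrogen, bonded to C4 and C7, and C4 carries the bridging amino nitrogen. This ring is six-membered and holds one nitrogen, and the trifluoromethyl group stands on the ring carbon next to C7. In the product C6-C8 is a new bond, C6 carries the methyl group and one hydrogen, and C4 bears the unpaired electron.

In kind, the step is an addition of a small carbon radical to a ring carbon of a six-membered aromatic ring.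

The forecaster reasoned that the new carbon-carbon bond should pay for what the ring gives up, and that the transition state should be early. It pictured methyl adding to a benzene ring as its reference, and it expected several features to bring the electronic barrier slightly below that case. The forecaster argued that a mildly nucleophilic methyl radical should meet a ring made electron-poor by its nitrogen and the trifluoromethyl group. It expected spin density on the ring nitrogen to help, and it expected the amino lone pair to stabilise spin density on C4. The forecaster thought that donation from the amino group into the ring should work slightly against this. It reasoned that joining two separated species should cost translational and rotational entropy, and that the free-energy barrier should stand above the electronic one. The forecaster inferred that an early transition state should have a long forming C6-C8 bond, far beyond a normal single bond.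

With that on the board, we turn to the calculation. For everything that follows, energies are gas-phase free energy (low modes after Grimme, 298 K, 1 atm), counted from the separated molecules. The origin of both geometries and energies is OrbMol v2 (a neural network potential).

For the methyl radical meeting C6 we arrive at a barrier of 18.3 kcal/mol. The blind guess of 15.0 kcal/mol for the barrier ended up 3.3 kcal/mol too low. For the overall step we note a -6.8 kcal/mol reaction energy between the isolated, relaxed molecules of both sides. A single initial conformer lies behind the barrier.

Now we look at the ring bonds on either side of C6. We write down a C4-C6 distance of 1.39 Å at the path's start and a C6-C7 distance of 1.38 Å at the path's reactant end. The same two bonds give a C4-C6 separation of 1.42 Å in the transition structure and a C6-C7 distance of 1.41 Å at the saddle point. On the right of the board we add a C4-C6 distance of 1.50 Å at the product end of the path and a C6-C7 distance of 1.49 Å at the product end of the path.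

That leaves the new bond. The product has C6-C8 at 1.54 Å in the path's last minimum, and the saddle point has a C6-C8 distance of 2.21 Å in the transition structure. The guess of 2.30 Å for C6-C8 was 0.09 Å too long. The potential imitates ωB97M-V in def2-TZVPD. The energy of the separated reactants was raised by four tenths of a kcal/mol, to match DFT on steps of this kind.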